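`COc1ccc([N:3]2[CH2:5][CH2:6][C:8]2=O)cc1`

What sits on the reacting atoms? N3 carries a para-methoxyphenyl group and is bonded to the carbonyl carbon C8. C5 and C6 are plain methylene groups that bear only hydrogen. Going from N3 through C5 and C6 to C8 leads back to N3. The ring in the drawing has four members, and the methoxy group sits on the aryl ring para to the nitrogen. What does the drawing ask of these atoms? The step as drawn is `COc1ccc([N:3]2[CH2:5][CH2:6][C:8]2=O)cc1>>COc1ccc([N:3]=[C:8]=O)cc1.[CH2:5]=[CH2:6]`. The step drawn here, read from left to right, is a [2+2] cycloreversion of a beta-lactam to an alkene and an isocyanate. Two bonds must break, C5-N3 and C6-C8. C6-C5 rises to a double bond, and N3-C8 rises to a double bond. The carbonyl oxygen stays on C8.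

The drawing fixes which bonds are involved, and a sceptic stops there and asks what else can be said from the structures alone. How much should the step cost? The forecaster reasoned that trading two single bonds for two pi bonds would cost energy. The forecaster expected the amide nitrogen and the carbonyl group to let the two cleavages differ in timing, which would ease the climb.

Which bond should give way first? The forecaster reasoned that N3 shares electron density with C8 through the amide linkage. The forecaster argued that the aryl group on N3 would spread negative charge from the nitrogen. Stretching C5-N3 should therefore cost least. Breaking C6-C8 first would place charge on an unstabilized methylene. So C5-N3 should break earlier, and C6-C8 should lag behind it.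

Where on the path should the top lie? The step was expected to demand energy overall, so the transition state should look like the products and lie late. How many stages should there be? A single passage over one saddle was expected, with no pause at an intermediate.

Those are claims, and each needs a number. Every number also needs its terms. Energies are given in electronic energy at B3LYP-D3(BJ)/def2-SVP in the gas phase, unless something else is named, and a barrier is counted from the minimum at the reactant end of the path. The bond orders are of Wiberg's kind, in the IAO basis and the charges are IAO charges.

The thing to check on the way up is the pair of ring bonds that must break, C5-N3 and C6-C8. 26% into the stretch of the path in which the bonds change, the electronic energy at B3LYP-D3(BJ)/def2-SVP in the gas phase stands at 47.7 kcal/mol above the minimum at the reactant end of the path; C6-C8 is 1.54 Å long (bond order 0.89), C5-N3 is 2.03 Å long (0.62).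

Where, then, does the transition state lie? The transition state lies at 62% of the stretch of the path in which the bonds change. The blind forecast that the transition state would be late does not hold: judged by how far the bond changes have come, the transition state is central.

How high is that top? The climb to it comes out as a 56.4 kcal/mol barrier in electronic energy above the minimum at the reactant end of the path at B3LYP-D3(BJ)/def2-SVP in the gas phase. Beside it stands a 60.5 kcal/mol barrier in electronic energy above the minimum at the reactant end of the path at ωB97M-V/def2-TZVP//B3LYP-D3(BJ)/def2-SVP in the gas phase. The blind forecast of 50.0 kcal/mol for the barrier in electronic energy above the minimum at the reactant end of the path at B3LYP-D3(BJ)/def2-SVP in the gas phase lies 6.4 kcal/mol under the calculated value.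

Do the two bonds change together or one after the other? A single snapshot cannot settle that, so the place to look is where each bond reaches the midpoint of its change. C5-N3 is half changed at 37% of the stretch of the path in which the bonds change, and C6-C8 is half changed at 71% of that stretch. C5-N3 is further along than C6-C8 at the transition state. As for the sequence, the blind forecast that C5-N3 would change before C6-C8 along the path holds: along the path C6-C8 lags behind C5-N3.

And the shape of the path? The forecast that the path would run in one stage holds: the path runs in one stage.

Past the top, the same pair of ring bonds deserves a second look. 97% into the stretch of the path in which the bonds change, the electronic energy at B3LYP-D3(BJ)/def2-SVP in the gas phase stands at 41.0 kcal/mol above the minimum at the reactant end of the path; C6-C8 is 2.31 Å long (bond order 0.10), C5-N3 is 2.66 Å long (0.01). At 97% of that stretch the path is not yet at its end: the energy there lies 23.1 kcal/mol above the minimum at the product end of the path. The calculation gives a reaction energy of 17.9 kcal/mol in electronic energy between the minima at the two ends of the path at B3LYP-D3(BJ)/def2-SVP in the gas phase.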